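The bonds to make and break in `CO[B:4](OC)[C@@H:6]1[CH:5]=[CH:2][CH:8]=[C:3]1C#N>>CO[B:4](OC)[C@H:5]1[CH:6]=[C:3](C#N)[CH:8]=[CH:2]1` are B4-C5, which forms, and B4-C6, which breaks. The step drawn here, read from left to right, is a [1,5]-sigmatropic shift of a boryl group around a cyclopentadiene ring.

What is the reactant? It is a cyclopentadiene with a ring of five carbon atoms, substituted by a boryl group and a cyano group. The boron atom B4 bears two methoxy groups and one ring carbon, C6.

Where do the double bonds of the ring lie? They are C5-C2 and C8-C3, joined through the single bond C2-C8. C6 is the saturated atom of the ring, bonded to C5 and to C3.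

What sits at the reacting carbons? C6 bears one hydrogen beside the boron. C5 bears one hydrogen and no boron. The cyano group stands on C3, the other ring neighbour of C6.

What is new in the product? C5 is now the saturated ring atom and bears B4 and its hydrogen, while C6 bears its hydrogen alone. C6-C3 rises to a double bond and C2-C8 rises to a double bond, while C5-C2 drops to a single bond and C8-C3 drops to a single bond.

Geometries from B3LYP-D3(BJ)/def2-SVP; on them electronic energies in the gas phase, barriers from the reactant at its lowest located minimum. 16.2 kcal/mol at B3LYP-D3(BJ)/def2-SVP, 17.2 kcal/mol at B3LYP-D3(BJ)/def2-TZVP: this step's barrier moves by +1.0 kcal/mol between the two. Computed alike, 92 steps of its class show a median move of +0.8 kcal/mol; eight of ten are found in the span from +0.3 kcal/mol to +1.5 kcal/mol: this step lies inside that span. The class's median added to the barrier at B3LYP-D3(BJ)/def2-SVP estimates the barrier at B3LYP-D3(BJ)/def2-TZVP for a next step computed alike, 0.7 kcal/mol being the allowance: in eight of ten cases or more a counted step stayed within the allowance. Before anything is added, this step's two barriers stand 1.0 kcal/mol apart; counting the median in, the sum is 17.0 kcal/mol, the distance 0.2 kcal/mol: within the allowance. This step is itself among the 92 steps counted.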